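The reactant `[H]/N=[C:3](/C)[CH:6](O)[C:9](=C)[OH:2]` carries three groups in a row. C3 is an imine carbon with a methyl group and a nitrogen that bears one hydrogen. C6, bonded to C3, holds a hydroxyl group and one hydrogen. C9, bonded to C6, is an enol carbon: it holds the hydroxyl oxygen O2 and a double bond to a terminal methylene group.

Which bonds have to change to give `C=[C:9]=[CH:6]O` and `[H]/N=[C:3](/C)[OH:2]`? The hydroxyl oxygen O2 stands on C9 in the reactant and on C3 in the product. The C3-O2 bond forms, the C9-O2 bond breaks, and the C6-C3 bond breaks, so the chain falls into two molecules. C6-C9, drawn single in the reactant, rises to a double bond in the allene product. The four atoms C3, C6, C9 and O2 make up a ring of four at the transition state.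

How long are the three bonds in that ring? The calculation gives lengths of 1.60 Å for C3-O2 and 1.86 Å for C6-C3 and 1.92 Å for C9-O2 at the transition state.

What do lengths say about bonding? For that a second measure is needed: the bond orders are of Wiberg's kind, in the IAO basis and the charges are IAO charges, at B3LYP-D3(BJ)/def2-SVP on the data set's geometries. The calculation gives a C3-O2 bond order of 0.68 at the transition state and a C6-C3 bond order of 0.54. For the two breaking bonds, the bond order of C9-O2 at the transition state, 0.38, is smaller than that of C6-C3, 0.54. The bond between the two carbons that stay joined shows a C6-C9 bond order of 1.24 at the transition state.

How far has each bond come, counted as a share of its own change between reactant and product? On the new bond to oxygen, C3-O2 has made 64% of its change in bond order. On the two breaking bonds, C6-C3 has made 44% of its change in bond order, and C9-O2 has made 64% of its change in bond order.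

Which of the ring bonds holds back? At the transition state, C3-O2 is further along than C6-C3. Likewise, at the transition state, C9-O2 is further along than C6-C3.

Where does the saddle point stand between the two sides? By the calculation, the three forming and breaking bonds have made 57% of their change in bond order on average at the transition state, and the saddle point is central. How evenly the bonds share the change is given by a synchronicity of 0.88 at the transition state.

Where does the charge sit while the hydroxyl group is held between two carbons? The calculation finds O2 with a charge of -0.50 e at the transition state, with C3 with a charge of 0.32 e and C9 with a charge of 0.19 e.

Now the energies, and for these a convention: the level is B3LYP-D3/TZVP in the gas phase and the energies are given in electronic energy, unless something else is named; a barrier is counted from the reactant as the data set optimised it on its own. The energies are the RGD1 data set's own, at B3LYP-D3/TZVP; the set assigned the saddle point to this reaction with a trained classifier and reports no path followed from it at a DFT level; bond orders and charges are ours, at B3LYP-D3(BJ)/def2-SVP on the data set's geometries.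

How high is the climb to this four-membered ring? The calculation gives a barrier of 87.9 kcal/mol in electronic energy at B3LYP-D3/TZVP in the gas phase (above the reactant as the data set optimised it on its own).

How do the two sides compare? The calculation gives a reaction energy of 28.2 kcal/mol in electronic energy at B3LYP-D3/TZVP in the gas phase (between the molecules of the two sides, each as the data set optimised it on its own).

And the way back, in which the two products join again? For that the calculation gives a reverse barrier of 59.6 kcal/mol in electronic energy at B3LYP-D3/TZVP in the gas phase (above the separate products, each as the data set optimised it on its own).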